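Bonds to make and break in `N#Cc1cccc([S@@:3](=O)[O:2][CH2:5][C:8]#[CH:4])c1>>N#Cc1cccc([S@:3](=O)([CH:4]=[C:8]=[CH2:5])=[O:2])c1`: C4-S3 forms and C5-O2 breaks. The step drawn here, read from left to right, is a [2,3] rearrangement of a propargyl sulfinate to an allenyl sulfone. The left side is the sulfinate. S3 carries a terminal oxygen, the singly bonded O2 and a benzene ring, and the cyano group on that ring stands meta to sulfur. O2 is bonded to C5, a methylene carbon, and C5 to C8, the inner carbon of a terminal alkyne whose outer carbon is C4. The left structure has a defined configuration at S3. The right side is the sulfone, with an allene chain of C4, C8 and C5 attached to sulfur through C4. S3 there bears two doubly bonded oxygens, one of them O2, along with the benzene ring and C4. O2-S3 rises to a double bond. C8-C5 rises to a double bond. C4-C8, a triple bond on the left, is a double bond on the right. On the chain carbons the only hydrogens are one on C4 and two on C5, and C8 has none. Neither molecule has a formal charge as drawn. Only the level of the energy changes: the geometries are those of B3LYP-D3(BJ)/def2-SVP; by reaction energy is meant the difference between the reactant and the product, each at its lowest located minimum; all energies are electronic energies in the gas phase. From M06-2X/def2-TZVP to ωB97M-V/def2-TZVP this step's reaction energy goes from -11.1 kcal/mol to -13.9 kcal/mol: a shift of -2.8 kcal/mol. Within the class, over 78 counted steps, shifts run from -3.6 kcal/mol to -2.5 kcal/mol in eight cases of ten, with a median of -3.1 kcal/mol; this step is among those counted and lies inside that span. For a further step of this class, the estimate of the reaction energy at ωB97M-V/def2-TZVP is the value at M06-2X/def2-TZVP less 3.1 kcal/mol, give or take 0.6 kcal/mol, as far as that span reaches from the median; what the margin covers is the shift's spread among the counted steps, not the error of either level. For this step the rule yields -11.1 kcal/mol less 3.1 kcal/mol, that is -14.2 kcal/mol, against -13.9 kcal/mol at ωB97M-V/def2-TZVP, 0.3 kcal/mol away, inside the margin.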